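One starting structure, two ways to take it apart. Here it is: `C[C@@:8]1(c2cccc([N+](=O)[O-])c2)[CH2:9][C:6](=O)[O:7]1`. I read the drawing carefully. The ring has four members, three carbons and one oxygen. C8 carries a methyl group and a phenyl ring with a nitro group. C9 is a methylene. C6 is a carbonyl carbon. O7 links C6 back to C8. That gives me four ring bonds: C8-O7, O7-C6, C9-C6 and C9-C8. Each path breaks two of them and keeps the other two.

I write out the loss of carbon dioxide: `C[C@@:8]1(c2cccc([N+](=O)[O-])c2)[CH2:9][C:6](=O)[O:7]1>>C[C:8](c1cccc([N+](=O)[O-])c1)=[CH2:9].O=[C:6]=[O:7]`. C9-C6 breaks. C8-O7 breaks. C9-C8 rises to a double bond. O7-C6 rises to a double bond. O7 leaves with C6, and the alkene `C=C(C)c1cccc([N+](=O)[O-])c1` stays behind.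

Now the loss of a ketene: `C[C@:8]1(c2cccc([N+](=O)[O-])c2)[CH2:9][C:6](=O)[O:7]1>>C[C:8](c1cccc([N+](=O)[O-])c1)=[O:7].O=[C:6]=[CH2:9]`. The starting structure is drawn here as the mirror image of the one above, but either enantiomer can take either path. C9-C8 breaks. O7-C6 breaks. C9-C6 rises to a double bond. C8-O7 rises to a double bond. This time C9 leaves with C6, and the ketone `C[C:8](=[O:7])c1cccc([N+](=O)[O-])c1` stays behind. I notice the exchange: every bond that breaks on one path becomes a double bond on the other. The methyl group and the aryl ring stay on C8 either way.

Three things are open. How far has each breaking bond come at each transition state? How high does each transition state stand? What sets the two transition states apart?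

I start with the bonds, and I fix what I am counting. By bond order is meant the Wiberg bond order in the IAO basis, at B3LYP-D3(BJ)/def2-SVP.

I take the carbon dioxide path. How far has the carbon-carbon bond in the ring come at its saddle point? C9-C6 stands at 32% of its change in bond order at the transition state of the loss of carbon dioxide path. And the carbon-oxygen bond that breaks there? C8-O7 stands at 83% of its change in bond order. I note the mean of the pair as well. On average the two breaking bonds stand at 58% of their change in bond order.

I move to the ketene path and ask the same two questions. What about the carbon-carbon bond that breaks here? C9-C8 stands at 70% of its change in bond order at the transition state of the loss of a ketene path. And the carbon-oxygen bond? O7-C6 stands at 43% of its change in bond order at the transition state of the loss of a ketene path. Again I note the mean. On average the two breaking bonds stand at 57% of their change in bond order.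

The bonds are settled, and I turn to the energies. The level is ωB97M-V/def2-TZVP//B3LYP-D3(BJ)/def2-SVP in the gas phase and the energies are given in electronic energy, unless something else is named; a barrier is counted from the reactant at its lowest located minimum. How high do the two transition states stand? Going from the loss of a ketene path to the loss of carbon dioxide path lowers the barrier in electronic energy above the reactant at its lowest located minimum at ωB97M-V/def2-TZVP//B3LYP-D3(BJ)/def2-SVP in the gas phase by 15.5 kcal/mol, from 54.4 kcal/mol to 38.9 kcal/mol. I write the verdict down. The loss of carbon dioxide path is favoured over the loss of a ketene path, of the paths computed.

I look at the product sides next. Each path ends in two separate molecules. How do the two reaction energies stand? The reaction energy in electronic energy between the separate, relaxed molecules of the two sides at ωB97M-V/def2-TZVP//B3LYP-D3(BJ)/def2-SVP in the gas phase on the loss of carbon dioxide path, -7.6 kcal/mol, is lower than that on the loss of a ketene path, 26.8 kcal/mol.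

Now I set the two transition states side by side, one question at a time. How far have the breaking bonds come on average? The mean share of their change in bond order that the two breaking bonds have made at the transition state of the loss of a ketene path, 57%, and that at the transition state of the loss of carbon dioxide path, 58%, are about the same. How evenly does each pair move? The synchronicity at the transition state of the loss of a ketene path, 0.76, is larger than that at the transition state of the loss of carbon dioxide path, 0.56. Which bond has gone further on the ketene path? C9-C8 is further along than O7-C6 at the transition state of the loss of a ketene path. And on the carbon dioxide path? At the transition state of the loss of carbon dioxide path, C8-O7 is further along than C9-C6. Where do the saddle points sit between the starting ring and the separated fragments? The transition state is central in both paths.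

One question remains for me. How do the two barriers stand at the level of the geometries? The barrier in electronic energy above the reactant at its lowest located minimum at B3LYP-D3(BJ)/def2-SVP in the gas phase on the loss of carbon dioxide path, 32.4 kcal/mol, is lower than that on the loss of a ketene path, 47.7 kcal/mol.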